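Start with what sits on the reacting atoms in `CC(C)[C:5]#[N+:8][O-:7].C[C:1](CO)=[CH2:9]>>CC(C)[C:5]1=[N:8][O:7][CH2:9][C@:1]1(C)CO`. What does the left-hand partner carry? C5 bears an isopropyl group and is joined by a triple bond to N8, and N8 is joined to O7, with a formal positive charge on N8 and a formal negative one on O7: this is a nitrile oxide. And the other partner? It is an alkene with a methylene end, C9, which carries hydrogens and nothing else, while C1 carries a methyl group and a hydroxymethyl group. The hydroxyl oxygen stands on the carbon next to C1, and you will find its bonds unchanged in the product.

Now trace the labels into the product. What do you find in the ring? Count C5, N8, O7, C9 and C1: the product holds a five-membered ring, and the isopropyl group stays on C5. Which ends have joined? As drawn, C5 is bonded to C1, the carbon with the methyl and hydroxymethyl groups, and O7 is bonded to the methylene carbon C9. So the ring runs from the isopropyl-bearing carbon through nitrogen and oxygen to the methylene, and then to the carbon with the two groups, which closes back onto C5. C1 now holds four different groups, and the product is drawn with one configuration at that carbon. Two bonds form in this step, C5-C1 and O7-C9. At the transition state, the reacting atoms form a ring of five atoms.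

How high is the barrier to that saddle point? Energies are electronic, at B3LYP-D3(BJ)/def2-SVP; the barrier is counted from the complex of the two partners; each number in a solvent rests on single points at the gas-phase geometries and is set against the gas phase; 0.5 kcal/mol or less counts as about the same. The calculation finds a barrier of 15.6 kcal/mol in the gas phase. The conductor-like model raises the barrier by 1.4 kcal/mol in acetonitrile and raises it by 0.7 kcal/mol in toluene. SMD raises the barrier by 1.2 kcal/mol in acetonitrile and raises it by 0.9 kcal/mol in toluene. For each solvent the two continuum models, the conductor-like one and SMD, give barriers within 0.5 kcal/mol of each other. The charges are IAO charges. The labelled atoms are C5, N8 and O7 of the nitrile oxide and C1 and C9 of the alkene: at them C5-C1 and O7-C9 form, C1-C9 drops to a single bond, and C5-N8 drops to a double bond. The labelled atoms bear 0.21 e less charge, whatever its sign, at the transition state than at the reactant end of the path. In every 100 steps computed alike whose labelled atoms bear over 0.10 e less charge, signs aside, at the transition state, acetonitrile in the conductor-like model lowers the barrier in 31, raises it in 33 and leaves it about the same in 36: this step belongs to the 33 with the higher barrier; in SMD acetonitrile raises this step's barrier.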